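Two bonds have to break in `CC(=O)OC[C@H]1[C@H](C)[C@H:8]2[C:4](=O)[O:3][C@@H:5]1[CH:9]=[CH:1]2>>O=[C:4]=[O:3].CC(=O)OC[C@H]1[C@H](C)[CH:8]=[CH:1][CH:9]=[CH:5]1`: C8-C4, between a ring carbon and a carbonyl carbon, and C5-O3, between a ring carbon and the oxygen of the same lactone. The reactant is built on a six-membered carbon ring that runs through C8, C1, C9 and C5 and two further carbons, with one carbon-carbon double bond, from C1 to C9. A lactone link joins C8 to C5: C8 carries the carbonyl carbon C4, C4 carries O3 and a carbonyl oxygen, and O3 ends on C5. C8 and C5 each bear one hydrogen. Of the two further ring carbons, which are joined to each other, the one next to C8 carries a methyl group, and the one next to C5 carries a methylene group capped by an acetate ester. The lactone link leaves as carbon dioxide, in which O3-C4 rises to a double bond, and C4 now bears two double-bonded oxygens. The other product is the six-membered carbon ring with two double bonds: C8-C1 and C9-C5 each rise to a double bond, and C1-C9 drops to a single bond.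

We have computed 42 reactions of this reaction's class ourselves and counted them into a card (a summary in numbers, counted over reactions of one class); as drawn, each of them is a retro-Diels-Alder loss of carbon dioxide from the bicyclic adduct of a 2-pyrone and an alkene; all of them start from the adduct of a 2-pyrone and an (E)-1,2-disubstituted alkene. All energies here are electronic, at ωB97M-V/def2-TZVP//B3LYP-D3(BJ)/def2-SVP in the gas phase, and a barrier is measured from the minimum at the reactant end of the path. The card's median barrier is 38.3 kcal/mol, and eight of ten of its barriers lie between 35.5 kcal/mol and 39.2 kcal/mol. With each member left out in turn, the median of the others misses its barrier by 1.2 kcal/mol on the mean and comes within two kcal/mol for 76% of them. This reaction's own estimate, made without it, is 38.3 kcal/mol. Computed, this reaction's barrier comes to 38.8 kcal/mol. Against the card's middle eight tenths this barrier lies inside the span. The estimate missed by 0.5 kcal/mol, too low; that is smaller than the card's mean error of 1.2 kcal/mol. At the saddle point, for C8-C4 eight of ten of the card's reactions have 1.77 Å to 1.89 Å, the card estimates 1.79 Å, and the calculation gives 1.77 Å; for C5-O3 eight of ten of the card's reactions have 2.08 Å to 2.22 Å, the card estimates 2.18 Å, and the calculation gives 2.23 Å.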